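A: The forecaster saw the two drawn structures, the list of changing bonds, the level and the medium. It saw no number of the calculation. The reactant is `C[O:2][C:3](N)(O)[CH2:7][OH:1]` and the product is `C[O:2][CH2:7][C:3](N)(O)[OH:1]`.

B: What do the drawings say on their own?

A: C3 and C7 are neighbours. In the reactant C3 carries the methoxy oxygen O2, an amino group and a hydroxy group, and C7 is a methylene carbon carrying the hydroxyl oxygen O1. In the product the two oxygens have changed places. C3-O2 breaks and C7-O1 breaks. C3-O1 forms and C7-O2 forms. The reacting atoms make a ring of four atoms at the transition state.

B: How did the forecaster get from there to a barrier?

A: The forecaster reasoned that a double migration of this kind should be costly, since each bridging oxygen would be partly bonded to two carbons at once. It thought that the amino and hydroxy groups on C3 could support positive charge there. That should make the loss of O2 from C3 easier, and the forecaster concluded that the barrier would come down from what an unsubstituted case would show.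

B: And the geometry?

A: The forecaster argued that C7 would have no such support, so the partial bonds to C7 should be tighter. It therefore expected the forming C3-O1 to be the longer of the two forming bonds. The forecaster judged that the two sides should be close in energy, so the transition state would be central.

B: Now the saddle point itself. Which distances does it have?

A: The calculation gives lengths of 2.19 Å for C3-O2 and 1.90 Å for C7-O1 and 2.19 Å for C3-O1 and 1.89 Å for C7-O2 at the transition state.

B: Distances are one thing. What of the bonding?

A: A word on definitions: the bond orders are of Wiberg's kind, in the IAO basis and the charges are IAO charges, at B3LYP-D3(BJ)/def2-SVP on the data set's geometries. On the breaking pair, the bond order of C3-O2 at the transition state, 0.15, is smaller than that of C7-O1, 0.45. On the forming pair, the bond order of C7-O2 at the transition state, 0.42, is larger than that of C3-O1, 0.17.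

B: How far has each bond at C3 come?

A: The calculation gives this for the two: C3-O2 has made 87% of its change in bond order at the transition state, and C3-O1 has made 15% of its change in bond order. For all four, on average the four forming and breaking bonds stand at 50% of their change in bond order.

B: Is there charge on C3?

A: The calculation finds a charge of 0.50 e on C3, next to a charge of -0.58 e on O2.

B: Then the energies. Under which convention?

A: In what comes next, energies are given in electronic energy at B3LYP-D3/TZVP in the gas phase, unless something else is named, and a barrier is counted from the reactant as the data set optimised it on its own. The RGD1 data set reports no path followed from this saddle point at a DFT level; it assigned the saddle point to this reaction with a trained classifier; the energies, at B3LYP-D3/TZVP, are the set's own, and the bond orders and charges are ours, at B3LYP-D3(BJ)/def2-SVP on the set's geometries. The data set lists this step in the opposite direction: the side told here as the reactant is the one that it lists as the product, and the barrier told here is counted from the data set's own energies of the saddle point and of that side.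

B: How high is the climb?

A: The calculation gives a barrier of 70.1 kcal/mol in electronic energy at B3LYP-D3/TZVP in the gas phase (above the reactant as the data set optimised it on its own).

B: And the two sides against each other?

A: The calculation gives a -3.2 kcal/mol reaction energy in electronic energy at B3LYP-D3/TZVP in the gas phase (between the molecules of the two sides, each as the data set optimised it on its own). For the way back it gives a 73.3 kcal/mol reverse barrier in electronic energy at B3LYP-D3/TZVP in the gas phase (above the product as the data set optimised it on its own).

B: Take the verdicts item by item. The barrier?

A: On the barrier: the blind forecast of 45.0 kcal/mol for the barrier in electronic energy at B3LYP-D3/TZVP in the gas phase (above the reactant as the data set optimised it on its own) was 25.1 kcal/mol too low.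

B: The position of the transition state?

A: On that: the blind forecast that the transition state would be central holds: the transition state is central.

B: The two forming bonds?

A: On the bond to C3: the blind forecast of 2.05 Å for C3-O1 at the transition state was 0.14 Å too short, which counts as a hit. On the bond to C7: the forecast of 1.95 Å for C7-O2 was 0.06 Å too long, which counts as a hit.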